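`CC1(C)C[C@@H:6]2[CH:3]=[N:9][C@H:8]1[N:2]=[N:5]2>>CC1(C)C[CH:6]=[CH:3][N:9]=[CH:8]1.[N:5]#[N:2]`

`CC(=O)N(C)[C@]1(C)C[C@@H:6]2[CH:3]=[N:9][C@H:8]1[N:2]=[N:5]2>>CC(=O)N(C)[C@]1(C)C[CH:6]=[CH:3][N:9]=[CH:8]1.[N:5]#[N:2]`

The two reactions drawn here belong to one class: read from left to right, each is a retro-Diels-Alder loss of dinitrogen from the bridged adduct of an azine and an alkene or allene.

The bicyclic core is common to the methyl member and the acetyl(methyl)amino member. In each reactant, three bridges of two atoms link the bridgehead carbons C6 and C8: an imine bridge of C3 and N9, an azo bridge of N5 and N2, and a carbon bridge of a methylene group and a quaternary carbon. Each ring of this core has six atoms. Two bonds break in both reactions, C6-N5 and N2-C8, and N5-N2 rises to a triple bond. In the ring that remains, C6-C3 rises to a double bond, N9-C3 drops to a single bond and C8-N9 rises to a double bond.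

The one change lies on the quaternary carbon, which is bonded to C8 and to the methylene group and carries a methyl group in both members. Its other substituent is a second methyl group in the methyl member and an acetyl(methyl)amino group, attached through its nitrogen, in the acetyl(methyl)amino member. The changed group thus stands next to C8, an atom that loses a bond. The products are dinitrogen and a monocyclic six-membered ring containing N9, with the quaternary carbon and its substituents intact.

Either member's barrier starts from the reactant at its lowest located minimum; the level B3LYP-D3(BJ)/def2-SVP and the gas phase apply to every barrier here; no lower barrier is named where the two lie within 1.0 kcal/mol; each structure is optimised at B3LYP-D3(BJ)/def2-SVP, and the harmonic frequencies are computed on it at the same level; a free energy here means 298.15 K and an ideal gas at 1 atm for every molecule. In electronic energy the barrier is 7.5 kcal/mol for the methyl member and 9.0 kcal/mol for the acetyl(methyl)amino member; the gap is 1.5 kcal/mol, and the lower barrier is the methyl member's. The methyl member comes to a barrier of 5.4 kcal/mol in free energy, the acetyl(methyl)amino member to one of 6.5 kcal/mol; the methyl member's is the lower by 1.1 kcal/mol. With the change of the kind of energy the methyl member's barrier moves by -2.1 kcal/mol and the acetyl(methyl)amino member's by -2.5 kcal/mol: the gap (the acetyl(methyl)amino member's barrier less the methyl member's) goes from +1.5 kcal/mol to +1.1 kcal/mol and so moves by 0.4 kcal/mol. Over 416 counted pairs, made of 385 reactions of this class, 2.2 kcal/mol is the median size of a barrier's move and 0.1 kcal/mol that of a gap's; eight of ten gaps move by 0.3 kcal/mol or less; of the 71 pairs with a called gap in electronic energy the order is the same in free energy for 44, the other way round for none and too close to call for 27; this pair is among those counted. Where a further pair of the class comes in, the gap in electronic energy stands for the gap in free energy, give or take 0.3 kcal/mol in eight cases of ten; a single barrier is another matter: its median move, 2.2 kcal/mol, is at least twice the gap's, 0.1 kcal/mol; these numbers are on the change of the kind of energy alone, not on how true the harmonic treatment is. The gap of this pair moves by 0.4 kcal/mol, which lies beyond the 0.3 kcal/mol that covers eight cases of ten; the methyl member has the lower barrier in electronic energy and in free energy alike: the order holds.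

How often such an estimate holds was counted on some computed cases of the class; for further cases it may hold less often.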